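The question is how high the barrier of the step `C[NH:9][O:4][CH2:2][N:1](N)[CH2:6]C>>N[N:1]=[CH2:2].C[N@@H+:9]([O-:4])[CH2:6]C` lies and what its transition state looks like.

The forecaster could see the structures, the bonds that change and what was asked, and it could see no number of the calculation. The drawn reactant has N1 bonded to an amino group, to the ethyl carbon C6 and to the methylene carbon C2. C2 is bonded to O4, and O4 to N9, which carries a methyl group and a hydrogen. The ethyl group moves from N1 to N9: C6-N9 forms and C6-N1 breaks. C2-O4 breaks as well, and C2-N1 rises to a double bond. In the drawn product N9 carries a formal positive charge and O4 a formal negative one.

The forecaster reasoned that a saturated carbon would be a poor migrating group. It argued that such a carbon would have to pass through a loose arrangement with two nitrogen partners at once. It thought that the oxygen on N9 would make N9 a weaker nucleophile. It judged that neutral N1 would be a poor leaving group unless pushed by the cleavage of C2-O4. The forecaster reasoned that the separated charges on the product side would cost considerably more than the neutral reactant, so the step should be endothermic. It inferred that the transition state would lie toward the products. The forecaster concluded that the barrier would come from the alkyl transfer and the charge separation. It expected a late transition state with both breaking bonds stretched, and it expected C6-N1 to be stretched slightly beyond C2-O4.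

Now the geometry. The two breaking bonds begin in the calculation with C6-N1 measuring 1.46 Å at the reactant end of the path and C2-O4 measuring 1.43 Å. At the saddle point the optimised structure has C6-N1 measuring 2.18 Å at the transition state, and the forecast of 2.10 Å for C6-N1 is 0.08 Å shorter than the calculated value and counts as a hit. The oxygen side comes next, with C2-O4 measuring 1.89 Å. The forecast of 2.05 Å for C2-O4 is 0.16 Å longer than the calculated value. For the new bond the computed path runs through C6-N9 measuring 2.30 Å on its way to C6-N9 measuring 1.51 Å at the product end of the path.

The energies come after the structures. Energies are given in electronic energy at ωB97M-V/def2-TZVP//B3LYP-D3(BJ)/def2-SVP in the gas phase, unless something else is named, and a barrier is counted from the minimum at the reactant end of the path. For the overall balance of the step the calculation has a reaction energy in electronic energy between the minima at the two ends of the path at ωB97M-V/def2-TZVP//B3LYP-D3(BJ)/def2-SVP in the gas phase that comes to 17.7 kcal/mol. With the saddle point and the minima on both sides kept as optimised at B3LYP-D3(BJ)/def2-SVP, the barrier in electronic energy above the minimum at the reactant end of the path in the gas phase comes to 77.4 kcal/mol at B3LYP-D3(BJ)/def2-SVP, 87.8 kcal/mol at M06-2X/def2-TZVP and 86.6 kcal/mol at ωB97M-V/def2-TZVP. The blind forecast of 48.0 kcal/mol for the barrier in electronic energy above the minimum at the reactant end of the path at ωB97M-V/def2-TZVP//B3LYP-D3(BJ)/def2-SVP in the gas phase lies 38.6 kcal/mol under the calculated value.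

What remains is the electronic look of the saddle point. By bond order is meant the Wiberg bond order in the IAO basis, by charge the IAO charge, at B3LYP-D3(BJ)/def2-SVP. The bonds being made and broken there show a C6-N9 bond order of 0.32 at the transition state, a C6-N1 bond order of 0.39 and a C2-O4 bond order of 0.44. The bond between the two atoms of the new double bond stands at a C2-N1 bond order of 1.49. On the receiving nitrogen the calculation goes from N9 with a charge of -0.24 e at the reactant end of the path to N9 with a charge of -0.03 e at the transition state. On the oxygen it goes from O4 with a charge of -0.36 e at the reactant end of the path to O4 with a charge of -0.44 e at the transition state.

How far has each bond come? C6-N9 stands at 35% of its change in bond order, and C6-N1 stands at 60% of its change in bond order. C2-O4 stands at 52% of its change in bond order. At the transition state, C6-N9 is less advanced than C6-N1. On average the three forming and breaking bonds stand at 49% of their change in bond order at the transition state, with a synchronicity of 0.86 at the transition state. Along the path the bonds change in one stage. The blind forecast that the transition state would be late does not hold: this is a central transition state.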